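Put this step on the board and look at it with me: `O=[C:5]1[CH2:9][CH:3]=[C:2]1c1ccncc1>>O=[C:5]=[C:2](c1ccncc1)[CH:3]=[CH2:9]`. The forecaster's first thought would be of a closed ring springing open. As drawn, from left to right, this step is an electrocyclic ring opening of a cyclobutenone to a vinylketene.

Read the structures with me before going on. The reactant holds a four-membered ring. C5 carries the carbonyl oxygen, C9 is the methylene carbon, and C2 carries the pyridyl ring. C5-C9 breaks, and C2-C3 drops to a single bond. C5-C2 rises to a double bond, and C3-C9 rises to a double bond.

What would you guess for the height of this climb, with only these drawings in front of you? The forecaster reasoned that the gain from opening the ring should be offset by the making of a ketene. It also reasoned that losing a sigma bond and twisting C9 should keep the climb from being cheap. The forecaster expected the pyridyl ring on C2 to help a bit and to take something off the barrier of the parent ring. From these terms the forecaster guessed one figure for the barrier. And where should the saddle point lie? The forecaster reasoned that balanced energies on the two sides should put it midway between the closed ring and the open chain. The forecaster expected C5-C9 there to be stretched past a normal single bond and still short of full separation. It guessed a length to go with that picture.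

Now turn to the calculation, and take the geometry ahead of any energy. The optimised saddle point carries a single imaginary frequency of 674i cm-1. What does the breaking bond do on the way there? The path starts at a C5-C9 distance of 1.56 Å at the reactant end of the path and arrives at a C5-C9 distance of 2.09 Å at the transition state. The forecast of 2.12 Å for C5-C9 came out 0.03 Å too long, which counts as a hit.

Now for the electrons: bond orders are Wiberg bond orders in the IAO basis and charges are IAO charges, at B3LYP-D3(BJ)/def2-SVP. How far has each bond come? The bond that breaks shows a C5-C9 bond order of 0.45 at the transition state, and the bond from the carbonyl carbon to its ring neighbour shows a C5-C2 bond order of 1.27. At the other end of the ring you find a C3-C9 bond order of 1.37 and a C2-C3 bond order of 1.37. C5-C9 has made 55% of its change in bond order. The blind forecast that the transition state would be central holds: the saddle point is central. Along the path the bonds change in one stage.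

The two atoms of the breaking bond deserve a look at their charges. For the carbonyl carbon you compare a charge of 0.38 e on C5 at the reactant end of the path with a charge of 0.39 e on C5 at the transition state. For the methylene carbon you compare a charge of -0.30 e on C9 at the reactant end of the path with a charge of -0.36 e on C9 at the transition state.

Now the energies, and with them the conventions: unless something else is named, an energy here is an electronic energy with zero-point energy at ωB97M-V/def2-TZVP on geometries from B3LYP-D3(BJ)/def2-SVP in the gas phase, and a barrier is counted from the reactant at its lowest located minimum. How do the two ends of the step compare? You get a reaction energy of 0.4 kcal/mol in electronic energy with zero-point energy between the separate, relaxed molecules of the two sides at ωB97M-V/def2-TZVP//B3LYP-D3(BJ)/def2-SVP in the gas phase. Does a continuum medium shift the climb? Going from the gas phase to the SMD (solvation model based on density) continuum model of acetonitrile at B3LYP-D3(BJ)/def2-SVP, in electronic energy, raises the barrier, counted from the reactant at its lowest located minimum, by 1.7 kcal/mol. Going from the gas phase to the SMD (solvation model based on density) continuum model of toluene at B3LYP-D3(BJ)/def2-SVP, in electronic energy, raises the barrier, counted from the reactant at its lowest located minimum, by 1.4 kcal/mol. And how high is the climb itself? Keeping the structures of the saddle point and of the minima on both sides as B3LYP-D3(BJ)/def2-SVP gave them, the barrier in electronic energy with zero-point energy above the reactant at its lowest located minimum in the gas phase is 24.0 kcal/mol at B3LYP-D3(BJ)/def2-SVP, 24.5 kcal/mol at B3LYP-D3(BJ)/6-31G(d), 26.2 kcal/mol at M06-2X/6-311+G(d,p), 27.9 kcal/mol at M06-2X/6-31G(d) and 26.6 kcal/mol at ωB97M-V/def2-TZVP. The blind forecast of 27.0 kcal/mol for the barrier in electronic energy with zero-point energy above the reactant at its lowest located minimum at ωB97M-V/def2-TZVP//B3LYP-D3(BJ)/def2-SVP in the gas phase came out 0.4 kcal/mol too high, which counts as a hit.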